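`C[C:6](=[O:2])[N:9](c1cccc(F)c1)[SiH3:1]>>C/[C:6]([O:2][SiH3:1])=[N:9]\c1cccc(F)c1`

`C[C:6](=[O:2])[N:9](Cc1ccccc1)[SiH3:1]>>C/[C:6]([O:2][SiH3:1])=[N:9]\Cc1ccccc1`

The two reactions drawn here belong to one class: read from left to right, each is a 1,3-shift of a silyl group from nitrogen to oxygen.

In the 3-fluorophenyl member and the benzyl member alike, the reactant is an acetamide with a silyl group on nitrogen: C6 carries a methyl group, is double-bonded to O2 and single-bonded to N9, and N9 is bonded to Si1. The same bond changes occur in both reactions. Si1-O2 forms and Si1-N9 breaks, while the silicon keeps its three hydrogens. In the same step, C6-O2 drops to a single bond and N9-C6 rises to a double bond. The one group that is changed stands on N9, an atom that loses its bond to silicon and stays bonded to C6. In the 3-fluorophenyl member, a ring carbon is bonded directly to N9, and the fluorine stands further off, at the meta position of that ring. In the benzyl member, a methylene carbon is bonded to N9 and links it to an unsubstituted phenyl ring. Each product is a silyl imidate: C6 carries the methyl group, O2 bears the silyl group, and N9, double-bonded to C6, retains the group it had in the reactant.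

The zero of both barriers is the reactant at its lowest located minimum; one set of geometries, from the gas phase, serves both media; at 1.0 kcal/mol or less a gap counts as too close to call; the barriers are told in electronic energy, all of them at B3LYP-D3(BJ)/def2-SVP.

The barriers in the gas phase are 12.2 kcal/mol for the 3-fluorophenyl member and 14.1 kcal/mol for the benzyl member; the gap is 1.9 kcal/mol, and the lower barrier is the 3-fluorophenyl member's.

The 3-fluorophenyl member's barrier stands at 12.3 kcal/mol and the benzyl member's at 14.5 kcal/mol in a conductor-like polarizable continuum model of acetonitrile; the gap is 2.2 kcal/mol, and the lower barrier is the 3-fluorophenyl member's.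

The 3-fluorophenyl member's barrier moves by +0.1 kcal/mol from the gas phase to the conductor-like model of acetonitrile, the benzyl member's by +0.4 kcal/mol; the benzyl member's barrier less the 3-fluorophenyl member's makes a gap of +1.9 kcal/mol before the change and of +2.2 kcal/mol after, a move of 0.3 kcal/mol.

Taking the counted pairs of the class together, 244 pairs of 171 reactions, a single barrier moves by a median of 0.8 kcal/mol, the gap of a pair by a median of 0.2 kcal/mol, signs left aside; eight of ten gaps keep within 0.5 kcal/mol; among the 162 pairs with a called gap in the gas phase the order is the same in the conductor-like model of acetonitrile for 152, the other way round for none and too close to call for 10; the count holds this pair too.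

With a further pair of the class in view, the gap in the gas phase stands for the gap in the conductor-like model of acetonitrile, give or take 0.5 kcal/mol in eight cases of ten; the barriers themselves move at least twice as far: 0.8 kcal/mol in the median against 0.2 kcal/mol; these numbers leave aside how near the continuum model comes to the truth.

For this pair the gap's move is 0.3 kcal/mol: within the 0.5 kcal/mol of eight in ten; the 3-fluorophenyl member has the lower barrier in the gas phase and in the conductor-like model of acetonitrile alike: the order holds.

How often such an estimate holds was counted on some computed cases of the class; for further cases it may hold less often.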